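Which bonds have to be made and broken in `Cl[C:3]#[N+:8][O-:2].C[C:1](C)=[CH2:7]>>C[C:1]1(C)[O:2][N:8]=[C:3](Cl)[CH2:7]1`, and what sits at the reacting atoms? The step drawn here, read from left to right, is a 1,3-dipolar cycloaddition of a nitrile oxide to an alkene. Two bonds form, C3-C7 and O2-C1. No bond breaks outright: C3-N8 drops to a double bond, and C7-C1 drops to a single bond. The nitrile oxide on the left carries chlorine on C3, and C3 is triple-bonded to N8. N8 bears a formal positive charge and is joined to O2, which bears a formal negative charge. The alkene on the left has its double bond between C7, a methylene end, and C1, which carries two methyl groups. On the right stands one neutral molecule with a ring of five atoms: C1, O2, N8, C3 and C7. The formal charges on N8 and O2 are absent from this product.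

One set of geometries, optimised at B3LYP-D3(BJ)/def2-SVP, serves both levels; each reaction energy is taken between the separate, relaxed molecules of the two sides; all energies are electronic energies in the gas phase. At B3LYP-D3(BJ)/def2-SVP this step's reaction energy is -56.2 kcal/mol; at ωB97M-V/def2-TZVP it is -63.7 kcal/mol: a shift of -7.5 kcal/mol. Over 1,539 counted steps of this class, the shift has a median of -7.2 kcal/mol, eight of ten from -9.6 kcal/mol to -5.8 kcal/mol; this step is among those counted and lies inside that span. On a further step of the class, take 7.2 kcal/mol off the value at B3LYP-D3(BJ)/def2-SVP, and the result estimates that step's reaction energy at ωB97M-V/def2-TZVP, give or take 2.4 kcal/mol, as far as that span reaches from the median; that margin is on the change of level alone. On this step: -56.2 kcal/mol less 7.2 kcal/mol gives -63.4 kcal/mol; at ωB97M-V/def2-TZVP the calculation gives -63.7 kcal/mol; the two values lie 0.3 kcal/mol apart, inside the margin.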